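How do I read this step from its structures, and how much does its barrier depend on the kind of calculation? Start with the drawing: `O=C(C(F)(F)F)[C:5]1=[CH:4][CH2:6][S:8][CH:1]=[CH:2]1>>O=C(C(F)(F)F)/[C:5]([CH:4]=[CH2:6])=[CH:2]/[CH:1]=[S:8]`. In the reactant, a six-membered ring holds C1, C2, C5, C4, C6 and S8. C5 carries the trifluoroacetyl group, whose carbonyl carbon is attached directly to the ring. C4 and C2, the ring neighbours of C5, bear one hydrogen each, as does C1, while C6 bears two. Sulfur links C6 and C1, and the ring double bonds are C4-C5 and C2-C1. The step drawn here, read from left to right, is a six-electron ring opening of a 2H-thiopyran, in which the bond from sulfur to the saturated ring carbon breaks, to an open-chain thiocarbonyl compound with a cis middle double bond. S8-C6 breaks. C4-C5 drops to a single bond, and C2-C1 drops to a single bond. C6-C4 rises to a double bond, C5-C2 rises to a double bond, and S8-C1 rises to a double bond. In the open chain, C6 is a methylene end, S8 is a terminal sulfur bonded to C1 alone, and C5 carries the trifluoroacetyl group on the middle double bond. The geometries come from B3LYP-D3(BJ)/def2-SVP; the barriers, electronic energies in the gas phase, count from the reactant at its lowest located minimum. +1.0 kcal/mol: by so much this step's barrier moves from B3LYP-D3(BJ)/def2-SVP, 26.5 kcal/mol, to B3LYP-D3(BJ)/def2-TZVP, 27.5 kcal/mol. That move has a median of +0.3 kcal/mol in its class (290 steps computed alike) and runs from +0.1 kcal/mol to +0.7 kcal/mol in eight of ten: this step lies over the upper end of that span. A small median move, +0.3 kcal/mol: the allowance is what to mind; for a next step computed alike expect the barrier at B3LYP-D3(BJ)/def2-TZVP within 0.4 kcal/mol of its barrier at B3LYP-D3(BJ)/def2-SVP plus the class's median: the sum lay that near in eight of ten or more of the steps counted. The bare distance between this step's two barriers is 1.0 kcal/mol; the sum with the median is 26.8 kcal/mol, 0.7 kcal/mol the distance left: outside the allowance. The 290 steps counted include this step. On the same geometries the more reliable ωB97M-V/def2-TZVP gives this step a barrier of 34.6 kcal/mol.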